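As drawn in `C/[N:2]=[CH:8]/[C:7](C(F)F)=[CH:5]\[O:6][SiH:1](C)C>>C[N:2](/[CH:8]=[C:7](/C(F)F)[CH:5]=[O:6])[SiH:1](C)C`, the silicon atom Si1 carries two methyl groups and sits on O6. O6 is bonded to C5, C5 stands in a double bond to C7, and C7 bears the difluoromethyl group. C7 is also joined to C8, which stands in a double bond to N2, and N2 carries a methyl group.

As drawn, from left to right, this step is a 1,5-shift of a silyl group from oxygen to nitrogen.

N2-Si1 forms and O6-Si1 breaks. On the drawn structures, C5-O6 rises to a double bond and C8-C7 rises to a double bond, while C7-C5 drops to a single bond and N2-C8 drops to a single bond.

From these structures one would expect silicon to pass between oxygen and nitrogen in a cyclic arrangement. The forecaster reasoned that silicon would accept an incoming nucleophile readily. It expected the cyclic arrangement to be of comfortable size. The forecaster expected resistance from a weakly nucleophilic imine nitrogen and from the strong oxygen-silicon bond that would have to break. The forecaster weighed these factors into a single estimate of the barrier.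

For the reaction energy, the forecaster reasoned that the preference of silicon for oxygen over nitrogen would leave the product less stable. It thought that conjugation from N2 through to the carbonyl at C5 would recover part of the lost bond strength but not all of it. It assumed that the difluoromethyl group on C7 would strengthen this conjugation. The forecaster concluded that the step would be uphill.

How high is the climb? The level is ωB97M-V/def2-TZVP//B3LYP-D3(BJ)/def2-SVP in the gas phase and the energies are given in electronic energy, unless something else is named; a barrier is counted from the reactant at its lowest located minimum. The calculation finds a 4.2 kcal/mol barrier in electronic energy above the reactant at its lowest located minimum at ωB97M-V/def2-TZVP//B3LYP-D3(BJ)/def2-SVP in the gas phase. The blind forecast of 27.0 kcal/mol for the barrier in electronic energy above the reactant at its lowest located minimum at ωB97M-V/def2-TZVP//B3LYP-D3(BJ)/def2-SVP in the gas phase came out 22.8 kcal/mol too high.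

The path itself offers a second zero, with a 4.2 kcal/mol barrier in electronic energy above the minimum at the reactant end of the path at ωB97M-V/def2-TZVP//B3LYP-D3(BJ)/def2-SVP in the gas phase.

Turning from the zero to the level of theory, on the geometries optimised at B3LYP-D3(BJ)/def2-SVP, the saddle point's and those of the minima on both sides, the barrier in electronic energy above the reactant at its lowest located minimum in the gas phase comes to 3.9 kcal/mol at B3LYP-D3(BJ)/def2-SVP, 4.8 kcal/mol at B3LYP/6-31G(d), 5.0 kcal/mol at M06-2X/def2-TZVP, 4.9 kcal/mol at ωB97X-D/6-311+G(d,p) and 4.2 kcal/mol at ωB97M-V/def2-TZVP. Two of these entries can be read against the level of the geometries. For the first, in electronic energy in the gas phase, the change from B3LYP-D3(BJ)/def2-SVP to B3LYP/6-31G(d)//B3LYP-D3(BJ)/def2-SVP moves the barrier, counted from the reactant at its lowest located minimum, by 0.9 kcal/mol, which counts as about the same. For the second, in electronic energy in the gas phase, the change from B3LYP-D3(BJ)/def2-SVP to M06-2X/def2-TZVP//B3LYP-D3(BJ)/def2-SVP raises the barrier, counted from the reactant at its lowest located minimum, by 1.1 kcal/mol.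

The step ends with a reaction energy in electronic energy between the minima at the two ends of the path at ωB97M-V/def2-TZVP//B3LYP-D3(BJ)/def2-SVP in the gas phase that comes to 0.8 kcal/mol. It also has a reaction energy in electronic energy between the separate, relaxed molecules of the two sides at ωB97M-V/def2-TZVP//B3LYP-D3(BJ)/def2-SVP in the gas phase that comes to 0.8 kcal/mol. The calculation adds a reaction energy in electronic energy between the minima at the two ends of the path at B3LYP-D3(BJ)/def2-SVP in the gas phase that comes to -1.0 kcal/mol. The blind forecast of 7.0 kcal/mol for the reaction energy in electronic energy between the separate, relaxed molecules of the two sides at ωB97M-V/def2-TZVP//B3LYP-D3(BJ)/def2-SVP in the gas phase came out 6.2 kcal/mol too high.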